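In the dipole `C[N+:5](=[CH2:8])[N-:4]C(=O)C(F)(F)F`, the methylene carbon C8 is bonded to N5, which also bears a methyl group and the formal positive charge. N4, at the other end, bears the formal negative charge and the trifluoroacetyl group. In the alkene `CO[CH:3]=[CH2:7]`, C3 carries the methoxy group and C7 is a methylene end.

Two bonds must form, and the ends of the two molecules can meet in two ways. One way forms C8-C7 and N4-C3, which places the substituted carbon at nitrogen: `C[N+:5](=[CH2:8])[N-:4]C(=O)C(F)(F)F.CO[CH:3]=[CH2:7]>>CO[C@H:3]1[N:4](C(=O)C(F)(F)F)[N:5](C)[CH2:8][CH2:7]1`. The other way forms C8-C3 and N4-C7, which places the substituted carbon at carbon: `C[N+:5](=[CH2:8])[N-:4]C(=O)C(F)(F)F.CO[CH:3]=[CH2:7]>>CO[C@H:3]1[CH2:8][N:5](C)[N:4](C(=O)C(F)(F)F)[CH2:7]1`. Each product is drawn with a five-membered ring. In both, C8-N5 and C3-C7 drop to single bonds. Each way then has two paths with the same bonds, named endo and exo, with methoxy as the reference group.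

From these structures the forecaster reasoned that C8 would carry most of the positive character and act as the electrophilic end of the dipole. It reasoned that the trifluoroacetyl group would drain charge from N4 and leave that end less demanding. The forecaster argued that the methoxy oxygen would push electron density onto C7 and make it the nucleophilic end of the alkene. It reasoned that any positive charge during the approach would be best placed on C3 next to the oxygen. The forecaster judged that forming C8-C7 with C3 closing onto N4 would therefore be the matching pairing. The opposite pairing should put C7 on N4 and C3 on C8 with no comparable stabilization. The forecaster expected that both paths at carbon would therefore lie clearly higher. The forecaster reasoned that the endo methoxy group would collide with the methyl and trifluoroacetyl groups. It reasoned that the exo orientation would leave the methoxy group clear of them, and that the same ordering should apply at carbon. The forecaster expected that exo would come below endo in each pair.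

For all that comes, unless the sentence names something else, read every energy as electronic energy at ωB97M-V/def2-TZVP on geometries from B3LYP-D3(BJ)/def2-SVP in the gas phase and every barrier as measured from the separated molecules. The blind forecast that the barriers would rise in the order the exo substituted carbon at nitrogen path, the endo substituted carbon at nitrogen path, the exo substituted carbon at carbon path and the endo substituted carbon at carbon path does not hold: in rising order of the barrier in electronic energy above the separated molecules at ωB97M-V/def2-TZVP//B3LYP-D3(BJ)/def2-SVP in the gas phase: the endo substituted carbon at nitrogen path, 5.2 kcal/mol; the exo substituted carbon at nitrogen path, 7.1 kcal/mol; the exo substituted carbon at carbon path, 17.5 kcal/mol, and the endo substituted carbon at carbon path, 17.8 kcal/mol, about the same.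

The endo substituted carbon at nitrogen path is favoured over the exo substituted carbon at nitrogen path, of the paths computed, and the barrier in electronic energy above the separated molecules at ωB97M-V/def2-TZVP//B3LYP-D3(BJ)/def2-SVP in the gas phase of the endo substituted carbon at nitrogen path lies 1.9 kcal/mol below that of the exo substituted carbon at nitrogen path. Across the fork, the barrier in electronic energy above the separated molecules at ωB97M-V/def2-TZVP//B3LYP-D3(BJ)/def2-SVP in the gas phase of the endo substituted carbon at nitrogen path lies 12.6 kcal/mol below that of the endo substituted carbon at carbon path. On the exo side of the carbon pair, the barrier in electronic energy above the separated molecules at ωB97M-V/def2-TZVP//B3LYP-D3(BJ)/def2-SVP in the gas phase of the endo substituted carbon at nitrogen path lies 12.3 kcal/mol below that of the exo substituted carbon at carbon path. The series as a whole has a range of 12.6 kcal/mol between the lowest and the highest value of the barrier in electronic energy above the separated molecules at ωB97M-V/def2-TZVP//B3LYP-D3(BJ)/def2-SVP in the gas phase in the series.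

What do the transition states themselves look like? By bond order is meant the Wiberg bond order in the IAO basis, by charge the IAO charge, at B3LYP-D3(BJ)/def2-SVP. On their position along the path, the transition state is early in all four paths. For the pair at nitrogen, the two forming bonds have made 31% of their change in bond order on average at the transition state of the endo substituted carbon at nitrogen path, and the two forming bonds have made 31% of their change in bond order on average at the transition state of the exo substituted carbon at nitrogen path. For the pair at carbon, the two forming bonds have made 36% of their change in bond order on average at the transition state of the endo substituted carbon at carbon path, and the two forming bonds have made 37% of their change in bond order on average at the transition state of the exo substituted carbon at carbon path.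

How evenly do the two new bonds form in each structure? In rising order of the synchronicity at the transition state: the exo substituted carbon at nitrogen path, 0.42, and the endo substituted carbon at nitrogen path, 0.44, about the same; the endo substituted carbon at carbon path, 0.85, and the exo substituted carbon at carbon path, 0.87, about the same. Bond by bond, at the transition state of the endo substituted carbon at nitrogen path, C8-C7 is further along than N4-C3, and C8-C7 is further along than N4-C3 at the transition state of the exo substituted carbon at nitrogen path.

The next atom to look at is the nitrogen end of the dipole. In rising order of the charge on N4 at the transition state: the endo substituted carbon at nitrogen path, -0.37 e, and the exo substituted carbon at nitrogen path, -0.37 e, about the same; the endo substituted carbon at carbon path, -0.29 e, and the exo substituted carbon at carbon path, -0.28 e, about the same. Does the charge on N4 at the transition state go along with the barrier? Among the four paths, in every pair that differs in both, the lower barrier in electronic energy above the separated molecules at ωB97M-V/def2-TZVP//B3LYP-D3(BJ)/def2-SVP in the gas phase goes with the more negative charge on N4 at the transition state; in one further pair the barrier differs though that charge does not.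

Now the reaction energies. In rising order of the reaction energy in electronic energy between the separate, relaxed molecules of the two sides at ωB97M-V/def2-TZVP//B3LYP-D3(BJ)/def2-SVP in the gas phase: the endo substituted carbon at nitrogen path, -48.4 kcal/mol, and the exo substituted carbon at nitrogen path, -48.4 kcal/mol, about the same; the endo substituted carbon at carbon path, -43.1 kcal/mol, and the exo substituted carbon at carbon path, -43.1 kcal/mol, about the same. Does the reaction energy go along with the barrier? Among the four paths, in every pair that differs in both, the lower barrier in electronic energy above the separated molecules at ωB97M-V/def2-TZVP//B3LYP-D3(BJ)/def2-SVP in the gas phase goes with the lower reaction energy between the separate, relaxed molecules of the two sides; in one further pair the barrier differs though the reaction energy does not.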